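`C[C:5](=O)[OH:3].OO[CH:8]=[CH2:7]`

Two bonds have to be made here, C5-C8 and O3-C7, and one has to go: C5-O3 breaks. The partners are acetic acid, `C[C:5](=O)[OH:3]`, and the vinyl hydroperoxide `OO[CH:8]=[CH2:7]`. In the acid, C5 is the carbonyl carbon and O3 is the oxygen of its hydroxyl group. In the alkene, C8 is the carbon that bears the hydroperoxy group and C7 is the methylene end. The acetyl carbon C5 ends up on C8 and the hydroxyl oxygen O3 ends up on C7, while C8-C7 drops to a single bond. The product is `CC(=O)C(CO)OO`: a methyl ketone with the hydroperoxy group on the carbon next to the carbonyl and a primary alcohol one carbon further out.

Everything happens in one step, and at the saddle point the reacting atoms C5, O3, C7 and C8 form a ring of four atoms. The acid is split between its acyl and hydroxyl parts and laid across the double bond.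

For a chemist reading such a result the practical questions are these. How high is the barrier for this four-centre addition? And by how much does the answer differ when the same structures are handed to another level of theory?

A word on conventions before any energy: what follows is electronic energy at B3LYP-D3(BJ)/def2-SVP in the gas phase wherever nothing else is named, with each barrier counted from the separated molecules. That is also the level at which the saddle point and the minima on both sides were optimised; the other levels are single points on those structures.

The shifts come next, level by level. With the dispersion term left out, going from B3LYP-D3(BJ)/def2-SVP to B3LYP/def2-SVP//B3LYP-D3(BJ)/def2-SVP, in electronic energy in the gas phase, raises the barrier, counted from the separated molecules, by 5.9 kcal/mol. For the next level, going from B3LYP-D3(BJ)/def2-SVP to M06-2X/def2-TZVP//B3LYP-D3(BJ)/def2-SVP, in electronic energy in the gas phase, raises the barrier, counted from the separated molecules, by 6.9 kcal/mol. For the remaining one, going from B3LYP-D3(BJ)/def2-SVP to ωB97M-V/def2-TZVP//B3LYP-D3(BJ)/def2-SVP, in electronic energy in the gas phase, raises the barrier, counted from the separated molecules, by 4.9 kcal/mol.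

Now to the barriers themselves, in the same order of levels: with the saddle point and the minima on both sides kept as optimised at B3LYP-D3(BJ)/def2-SVP, the barrier in electronic energy above the separated molecules in the gas phase comes to 54.8 kcal/mol at B3LYP-D3(BJ)/def2-SVP, 60.6 kcal/mol at B3LYP/def2-SVP, 61.7 kcal/mol at M06-2X/def2-TZVP and 59.6 kcal/mol at ωB97M-V/def2-TZVP.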